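`C[N+:4](C)([CH2-:5])[CH2:1][CH2:6]C1CC1`

Four carbons sit on the positively charged nitrogen N4 of the reactant: two methyl groups, the negatively charged methylene carbon C5 and the chain carbon C1, which is joined to C6; C6 bears a cyclopropyl group, the hydrogen H6 and a second hydrogen. The step as drawn is `C[N+:4](C)([CH2-:5])[CH2:1][CH2:6]C1CC1>>C[N:4](C)[CH3:5].C1CC1[CH:6]=[CH2:1]`. As drawn, from left to right, this step is an alpha',beta elimination of a free ammonium ylide over five centres, the ylide carbon taking the beta hydrogen, giving an alkene and a tertiary amine. Here C5 is the ylide carbon, C6 the beta carbon and H6 the beta hydrogen. The bond H6-C5 forms, H6-C6 and C1-N4 break, and C6-C1 rises to a double bond. The products are `C[N:4](C)[CH3:5]`, in which the neutral N4 bears three methyl groups, C5 being one of them, and `[CH2:1]=[CH:6]C1CC1`, in which C1 is a terminal methylene end. Geometries from B3LYP-D3(BJ)/def2-SVP; on them electronic energies in the gas phase, barriers from the reactant at its lowest located minimum. This step's barrier reads 7.4 kcal/mol at B3LYP-D3(BJ)/def2-SVP and 8.4 kcal/mol at B3LYP-D3(BJ)/def2-TZVP, a move by +1.0 kcal/mol. In its class the 35 steps computed alike have a median move of +0.9 kcal/mol; between +0.4 kcal/mol and +1.4 kcal/mol fall eight of ten moves: this step lies inside that span. The class's median added to the barrier at B3LYP-D3(BJ)/def2-SVP estimates the barrier at B3LYP-D3(BJ)/def2-TZVP for a next step computed alike, 0.5 kcal/mol being the allowance: eight of ten or more of the steps counted came within the allowance. Left as they are, this step's two barriers are 1.0 kcal/mol apart; with the median added the sum reads 8.3 kcal/mol and misses by 0.1 kcal/mol: within the allowance. This step is one of the 35 steps counted.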